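How high is the barrier for `[N-]=[N+]=CC(=O)CC(F)F` to lose nitrogen, and how much does that number depend on the level of theory?

Start with the drawing, `O=[C:4]([CH:3]=[N+:1]=[N-:7])[CH2:8]C(F)F>>[N:7]#[N:1].O=[C:4]=[CH:3][CH2:8]C(F)F`. C3 carries one hydrogen, the diazo group through N1, and the carbonyl carbon C4. C4 holds the oxygen and, on its other side, C8, a methylene carbon that bears the difluoromethyl group. On the right stand `[N:7]#[N:1]` and `O=[C:4]=[CH:3][CH2:8]C(F)F`. C3-N1 breaks, N1-N7 rises to a triple bond, and N1 and N7 leave as the nitrogen molecule. C8 is bonded to C4 on the left and to C3 on the right, so C8-C4 breaks and C8-C3 forms. C4-C3 rises to a double bond, and the oxygen stays on C4.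

The step drawn here, read from left to right, is a Wolff rearrangement.

Your question has several parts. How high does the saddle point of this step stand above the reactant? How far apart in energy do the two sides of the step lie? And when the level of theory changes, what numbers appear for that same saddle point? The saddle point and the minima on both sides were optimised at B3LYP-D3(BJ)/def2-SVP in the gas phase, and each other level below is a single point on those geometries.

Energies are given in electronic energy at B3LYP-D3(BJ)/def2-SVP in the gas phase, unless something else is named, and a barrier is counted from the reactant at its lowest located minimum. The step comes with a 44.6 kcal/mol barrier in electronic energy above the reactant at its lowest located minimum at B3LYP-D3(BJ)/def2-SVP in the gas phase. Across the whole step, the calculation finds a reaction energy in electronic energy between the separate, relaxed molecules of the two sides at B3LYP-D3(BJ)/def2-SVP in the gas phase that comes to -22.7 kcal/mol.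

Begin the tour with the level that changes the basis set alone. What does that give for the saddle point? The step now has a 38.9 kcal/mol barrier in electronic energy above the reactant at its lowest located minimum at B3LYP-D3(BJ)/def2-TZVP//B3LYP-D3(BJ)/def2-SVP in the gas phase. For the two sides there is a reaction energy in electronic energy between the separate, relaxed molecules of the two sides at B3LYP-D3(BJ)/def2-TZVP//B3LYP-D3(BJ)/def2-SVP in the gas phase that comes to -28.3 kcal/mol. Going from B3LYP-D3(BJ)/def2-SVP to B3LYP-D3(BJ)/def2-TZVP//B3LYP-D3(BJ)/def2-SVP, in electronic energy in the gas phase, lowers the barrier, counted from the reactant at its lowest located minimum, by 5.7 kcal/mol.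

Now hold that basis set and change the functional. The next name on the list is a hybrid with the dispersion term in its name. Here the step has a 43.7 kcal/mol barrier in electronic energy above the reactant at its lowest located minimum at PBE0-D3(BJ)/def2-TZVP//B3LYP-D3(BJ)/def2-SVP in the gas phase. The two sides are separated by a reaction energy in electronic energy between the separate, relaxed molecules of the two sides at PBE0-D3(BJ)/def2-TZVP//B3LYP-D3(BJ)/def2-SVP in the gas phase that comes to -24.4 kcal/mol. Going from B3LYP-D3(BJ)/def2-SVP to PBE0-D3(BJ)/def2-TZVP//B3LYP-D3(BJ)/def2-SVP, in electronic energy in the gas phase, moves the barrier, counted from the reactant at its lowest located minimum, by 0.9 kcal/mol, which counts as about the same.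

Keep the basis set once more and take a third functional. This level assigns the step a 38.2 kcal/mol barrier in electronic energy above the reactant at its lowest located minimum at M06-2X/def2-TZVP//B3LYP-D3(BJ)/def2-SVP in the gas phase. Its figure for the two sides is a reaction energy in electronic energy between the separate, relaxed molecules of the two sides at M06-2X/def2-TZVP//B3LYP-D3(BJ)/def2-SVP in the gas phase that comes to -32.5 kcal/mol. Going from B3LYP-D3(BJ)/def2-SVP to M06-2X/def2-TZVP//B3LYP-D3(BJ)/def2-SVP, in electronic energy in the gas phase, lowers the barrier, counted from the reactant at its lowest located minimum, by 6.4 kcal/mol.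

That functional can also be paired with another basis set, one whose name carries diffuse and polarisation marks. What happens to the numbers then? The step has a 37.3 kcal/mol barrier in electronic energy above the reactant at its lowest located minimum at M06-2X/6-311+G(d,p)//B3LYP-D3(BJ)/def2-SVP in the gas phase. The two sides come with a reaction energy in electronic energy between the separate, relaxed molecules of the two sides at M06-2X/6-311+G(d,p)//B3LYP-D3(BJ)/def2-SVP in the gas phase that comes to -32.4 kcal/mol. Going from B3LYP-D3(BJ)/def2-SVP to M06-2X/6-311+G(d,p)//B3LYP-D3(BJ)/def2-SVP, in electronic energy in the gas phase, lowers the barrier, counted from the reactant at its lowest located minimum, by 7.3 kcal/mol.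

One functional remains, on this last basis set. The step has a 38.7 kcal/mol barrier in electronic energy above the reactant at its lowest located minimum at ωB97X-D/6-311+G(d,p)//B3LYP-D3(BJ)/def2-SVP in the gas phase. Between the two sides stands a reaction energy in electronic energy between the separate, relaxed molecules of the two sides at ωB97X-D/6-311+G(d,p)//B3LYP-D3(BJ)/def2-SVP in the gas phase that comes to -30.3 kcal/mol. Going from B3LYP-D3(BJ)/def2-SVP to ωB97X-D/6-311+G(d,p)//B3LYP-D3(BJ)/def2-SVP, in electronic energy in the gas phase, lowers the barrier, counted from the reactant at its lowest located minimum, by 5.9 kcal/mol.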